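Trust nothing that is not drawn, and start with the drawing: `CCc1cccc([C:6]#[N+:5][S-:4])c1.Cl[C:1]#[CH:8]>>CCc1cccc(-[c:6]2[n:5][s:4][c:1](Cl)[cH:8]2)c1`.

On the left, C6 carries a benzene ring with an ethyl group in the meta position. C6 is triply bonded to N5, which bears a formal positive charge, and N5 is joined to S4, which bears a formal negative charge. In the second partner, C1 carries the chlorine, C8 carries the hydrogen, and a triple bond joins the two carbons. On the right, C6 is bonded to C8 and S4 is bonded to C1, so a ring closes through C6, N5, S4, C1 and C8. Two bonds form, C6-C8 and S4-C1. The chlorine stays on C1, the hydrogen stays on C8, and the benzene ring stays on C6. The product is drawn with a five-membered ring holding sulfur and nitrogen, attached to the benzene ring.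

The step drawn here, read from left to right, is a 1,3-dipolar cycloaddition of a nitrile sulfide to an alkyne.

The drawing holds no energies and no distances along the way, and those have to come from the calculation. Two conventions need stating at this stage. Unless something else is named, an energy here is an electronic energy at B3LYP-D3(BJ)/def2-SVP in the gas phase, and a barrier is counted from the complex of the two partners. By bond order is meant the Wiberg bond order in the IAO basis, by charge the IAO charge.

Where does the transition state lie? The transition state lies at 22% of the stretch of the path in which the bonds change. How far have the bond changes come there? Judged by how far the bond changes have come, the transition state is early. And how far apart are C6 and C8 at that place, and S4 and C1? At 22% of the stretch of the path in which the bonds change the electronic energy at B3LYP-D3(BJ)/def2-SVP in the gas phase is 13.4 kcal/mol above the complex of the two partners, with C6-C8 at 2.32 Å (bond order 0.22), S4-C1 at 2.75 Å (0.21).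

How high is the climb, then? The calculation gives a barrier of 13.4 kcal/mol in electronic energy above the complex of the two partners at B3LYP-D3(BJ)/def2-SVP in the gas phase. Beside it stands a barrier of 16.1 kcal/mol in electronic energy above the complex of the two partners at ωB97M-V/def2-TZVP//B3LYP-D3(BJ)/def2-SVP in the gas phase.

Along the path the bonds change in one stage.

C6 bears the benzene ring and C8 the hydrogen, while S4 carries the formal negative charge in the drawing and C1 the chlorine. What do C6-C8 and S4-C1 look like at the next place worth checking? At 49% of the stretch of the path in which the bonds change the electronic energy at B3LYP-D3(BJ)/def2-SVP in the gas phase is 1.6 kcal/mol below the complex of the two partners, with C6-C8 at 1.93 Å (bond order 0.69), S4-C1 at 2.50 Å (0.57).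

N5 still sits between C6 and S4 in the drawn ring. And what has become of C6-C8 and S4-C1 at the last place worth checking? At 99% of that stretch the energy is -67.4 kcal/mol, with C6-C8 at 1.48 Å (bond order 1.18), S4-C1 at 1.89 Å (1.07).

One caution: the point at 99% of that stretch is not the path's end: its energy stands 11.3 kcal/mol above the minimum at the product end of the path. The step as a whole carries a -78.7 kcal/mol reaction energy in electronic energy between the minima at the two ends of the path at B3LYP-D3(BJ)/def2-SVP in the gas phase.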